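Let us take this case from the side of somebody who had only the drawings. What could the forecaster see? The reactant `[H]/N=[C:1]1\[O:2][CH2:8][C:6]1(C)C`, the two products `C[C:6](C)=[CH2:8]` and `N=[C:1]=[O:2]`, and the list of bonds that change. What was hidden? Every length, every bond order and every energy of the calculation.

Read the ring with me. It has four atoms: C1, O2, C8 and C6. C1 bears the imine nitrogen outside the ring, C6 bears two methyl groups, and C8 is a methylene group. Two ring bonds go: C6-C1 breaks, and C8-O2 breaks. The other two ring bonds remain, one in each product, and C6-C8 and C1-O2 each rise to a double bond.

How did the forecaster reason from there? The forecaster reasoned that four electrons have to be rearranged in a four-membered ring, and that this should make the step costly. It reasoned that stretching C6-C1 would put positive charge on the carbon with the two methyl groups, and that these would steady it. The forecaster thought that the matching negative charge on C1 would be shared with the nitrogen and the ring oxygen. It expected the same move at C8-O2 to be the poorer choice, since the charge would then fall on a primary carbon. The forecaster concluded that C6-C1 should be the more stretched of the two at the transition state, and that C8-O2 should be the less lengthened one. It argued that opening the small ring and steadying the charges would take something off the barrier, while the need to break the carbon-oxygen bond in the same event would keep it up. With two stable products in view, the forecaster judged that the transition state should be central.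

Now to the calculation.

The saddle point and the energies at B97-D3/def2-mSVP are those of the data set of Grambow, Pattanaik and Green: electronic energies in the gas phase, each side as the set optimised it, the molecules of a side together as one complex. The set checked that the motion of the imaginary mode fits the bonds that change and reports no path followed down from the saddle point. Bond orders (Wiberg, IAO basis) and IAO charges are ours, at B3LYP-D3(BJ)/def2-SVP on the set's geometries, as is any energy named at that level.

What does the ring look like in the reactant? The calculation gives C6-C1 measuring 1.53 Å in the reactant and C8-O2 measuring 1.48 Å. At the saddle point it gives lengths of 1.85 Å for C6-C1 and 2.15 Å for C8-O2 at the transition state. How far has each bond come? In bond order, C6-C1 stands at 49% of its change in bond order, and C8-O2 stands at 77% of its change in bond order. On the two side by side: C8-O2 is further along than C6-C1 at the transition state. The vibration that marks the saddle point shows a single imaginary frequency of 887i cm-1.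

How high is it? The calculation gives a 45.5 kcal/mol barrier above the reactant. For the whole step it gives a reaction energy that comes to -10.8 kcal/mol. For the way back you have a 56.4 kcal/mol reverse barrier above the products' complex.

Now go through the items one by one. On the carbon-carbon bond: the blind forecast of 2.25 Å for C6-C1 at the transition state was 0.40 Å too long. On the carbon-oxygen bond: the forecast of 1.95 Å for C8-O2 was 0.20 Å too short. On the place of the saddle point: the blind forecast that the transition state would be central does not hold: the transition state is late. On the height: the blind forecast of 36.0 kcal/mol for the barrier was 9.5 kcal/mol too low. A second calculation, at the more reliable ωB97M-V/def2-TZVP//B3LYP-D3(BJ)/def2-SVP, gives this step a forward barrier of 55.6 kcal/mol and a reaction energy of -5.1 kcal/mol.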